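`C1C[C:3](=[CH2:9])[C:4]1=[CH2:6].FC(F)[CH:7]=[O:1]`

What happens to this ring closure when the difluoromethyl group on the aldehyde is replaced by an oxazol-2-yl group?

Let us begin with that one change. The group on C7 is difluoromethyl in `FC(F)[CH:7]=[O:1]` and oxazol-2-yl in `c1coc([CH:7]=[O:1])n1`; the other molecule, `C1C[C:3](=[CH2:9])[C:4]1=[CH2:6]`, is the same in both reactions. The reaction of the difluoromethyl member as drawn is `C1C[C:3](=[CH2:9])[C:4]1=[CH2:6].FC(F)[CH:7]=[O:1]>>FC(F)[C@@H:7]1[CH2:6][C:4]2=[C:3](CC2)[CH2:9][O:1]1`.

Read the labels across the arrow. C6-C7 forms and C9-O1 forms, and the new ring of the product holds C7, C6, C4, C3, C9 and O1, six atoms. C4-C3 rises to a double bond, and C6-C4, C3-C9 and C7-O1 each drop to a single bond. The varied group sits directly on C7, an atom that gains a bond, and O1, which also gains one, stands next to C7.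

That leaves three things open. What does the swap do to the barrier? How far has each new bond come at the transition state? Where does the step end?

Energies are given in electronic energy at ωB97M-V/def2-TZVP//B3LYP-D3(BJ)/def2-SVP in the gas phase and a barrier is counted from the separated molecules, unless something else is named. Now to the barrier itself: going from the difluoromethyl member to the oxazol-2-yl member raises the barrier in electronic energy above the separated molecules at ωB97M-V/def2-TZVP//B3LYP-D3(BJ)/def2-SVP in the gas phase by 4.5 kcal/mol, from 18.9 kcal/mol to 23.4 kcal/mol.

Next, the two transition states, one beside the other. Each is exo, with a ring of six reacting atoms. The bond orders are of Wiberg's kind, in the IAO basis, at B3LYP-D3(BJ)/def2-SVP. Take C6-C7, the bond made at the carbon that carries the group, and ask how far it has come, alone and on average with C9-O1. The two members are about the same in the mean share of their change in bond order that the two forming bonds have made and the share of its change in bond order that C6-C7 has made, all at the transition state. Then look at C9-O1, made at the oxygen of the aldehyde: the share of its change in bond order that C9-O1 has made at the transition state of the oxazol-2-yl member, 45%, is larger than that at the transition state of the difluoromethyl member, 36%.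

How evenly do the two new bonds change in each member? The synchronicity at the transition state of the oxazol-2-yl member, 0.99, is larger than that at the transition state of the difluoromethyl member, 0.84. And where on the path does each saddle point stand? The transition state is central in both members.

Now the end of the step, with the six-membered ring closed in each member: the reaction energy in electronic energy between the separate, relaxed molecules of the two sides at ωB97M-V/def2-TZVP//B3LYP-D3(BJ)/def2-SVP in the gas phase for the difluoromethyl member, -30.3 kcal/mol, is lower than that for the oxazol-2-yl member, -24.7 kcal/mol. A second pair of barriers completes the answer: the barrier in electronic energy above the separated molecules at B3LYP-D3(BJ)/def2-SVP in the gas phase for the oxazol-2-yl member, 18.5 kcal/mol, is higher than that for the difluoromethyl member, 12.1 kcal/mol.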